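`C[C:8]1(C)[O:3][CH:1]=[C:4]1c1c(F)c(F)c(F)c(F)c1F`

Two methyl groups sit on C8, which is joined to O3 and to C4. C4 carries a pentafluorophenyl ring and is double-bonded to C1. C1 carries one hydrogen and is joined to O3. The reactant drawn here holds a four-membered ring of three carbons and one oxygen. The reaction as drawn is `C[C:8]1(C)[O:3][CH:1]=[C:4]1c1c(F)c(F)c(F)c(F)c1F>>C[C:8](C)=[C:4](c1c(F)c(F)c(F)c(F)c1F)[CH:1]=[O:3]`.

Across the arrow, O3-C8 breaks. C1-C4 drops to a single bond, O3-C1 rises to a double bond, and C4-C8 rises to a double bond. C1 ends as a carbonyl carbon with its hydrogen, C4 keeps the pentafluorophenyl ring, and C8 keeps both methyl groups. The step drawn here, read from left to right, is a four-electron ring opening of a 2H-oxete.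

How high is the saddle point between these two structures? And does one saddle point give one number, whichever kind of energy and level is chosen? Barriers are counted from the reactant at its lowest located minimum; unless something else is named they are given in electronic energy, in the gas phase, at ωB97M-V/def2-TZVP//B3LYP-D3(BJ)/def2-SVP. For this ring opening the calculation gives a barrier of 27.4 kcal/mol in electronic energy above the reactant at its lowest located minimum at ωB97M-V/def2-TZVP//B3LYP-D3(BJ)/def2-SVP in the gas phase.

What becomes of that number once the vibrations are counted? The first entry on the way is a barrier of 25.5 kcal/mol in electronic energy with zero-point energy above the reactant at its lowest located minimum at ωB97M-V/def2-TZVP//B3LYP-D3(BJ)/def2-SVP in the gas phase. Next comes a barrier of 25.6 kcal/mol in enthalpy above the reactant at its lowest located minimum at ωB97M-V/def2-TZVP//B3LYP-D3(BJ)/def2-SVP in the gas phase. Then comes a barrier of 25.2 kcal/mol in free energy (harmonic, 1 atm) above the reactant at its lowest located minimum at ωB97M-V/def2-TZVP//B3LYP-D3(BJ)/def2-SVP in the gas phase.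

The treatment of low modes after Grimme places each vibration's entropy between that of a harmonic oscillator and that of a free rotor, the closer to the rotor the softer the vibration, while zero-point energy and enthalpy stay harmonic. With this treatment the ring opening has a barrier of 25.3 kcal/mol in free energy (low modes after Grimme, 1 atm) above the reactant at its lowest located minimum at ωB97M-V/def2-TZVP//B3LYP-D3(BJ)/def2-SVP in the gas phase.

What does the standard state do? The harmonic treatment gives a barrier of 25.2 kcal/mol in free energy (harmonic, 1 M) above the reactant at its lowest located minimum at ωB97M-V/def2-TZVP//B3LYP-D3(BJ)/def2-SVP in the gas phase. The treatment of low modes gives a barrier of 25.3 kcal/mol in free energy (low modes after Grimme, 1 M) above the reactant at its lowest located minimum at ωB97M-V/def2-TZVP//B3LYP-D3(BJ)/def2-SVP in the gas phase.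

How do these steps along the ladder look at the level that supplied the geometries? There, going from electronic energy to electronic energy with zero-point energy at B3LYP-D3(BJ)/def2-SVP in the gas phase lowers the barrier, counted from the reactant at its lowest located minimum, by 1.9 kcal/mol. Likewise, going from electronic energy to enthalpy at B3LYP-D3(BJ)/def2-SVP in the gas phase lowers the barrier, counted from the reactant at its lowest located minimum, by 1.8 kcal/mol. On the same footing, going from electronic energy to free energy (harmonic, 1 atm) at B3LYP-D3(BJ)/def2-SVP in the gas phase lowers the barrier, counted from the reactant at its lowest located minimum, by 2.2 kcal/mol. Lastly, going from electronic energy to free energy (low modes after Grimme, 1 atm) at B3LYP-D3(BJ)/def2-SVP in the gas phase lowers the barrier, counted from the reactant at its lowest located minimum, by 2.1 kcal/mol.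

What happens if the geometries stay as they are and only the level of the single-point energy changes? For this saddle point, on the geometries optimised at B3LYP-D3(BJ)/def2-SVP, the saddle point's and those of the minima on both sides, the barrier in electronic energy above the reactant at its lowest located minimum in the gas phase comes to 23.9 kcal/mol at B3LYP-D3(BJ)/def2-SVP, 22.0 kcal/mol at B3LYP-D3(BJ)/def2-TZVP, 28.9 kcal/mol at ωB97X-D/def2-SVP and 27.4 kcal/mol at ωB97M-V/def2-TZVP. Two of these values can be set directly beside the first. Set against B3LYP-D3(BJ)/def2-SVP, B3LYP-D3(BJ)/def2-TZVP//B3LYP-D3(BJ)/def2-SVP lowers the barrier, counted from the reactant at its lowest located minimum, by 1.9 kcal/mol, both in electronic energy in the gas phase. Alongside it, set against B3LYP-D3(BJ)/def2-SVP, ωB97X-D/def2-SVP//B3LYP-D3(BJ)/def2-SVP raises the barrier, counted from the reactant at its lowest located minimum, by 5.0 kcal/mol, both in electronic energy in the gas phase.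

Where does the opened ring lead? The step has a reaction energy of -17.3 kcal/mol in electronic energy between the minima at the two ends of the path at B3LYP-D3(BJ)/def2-SVP in the gas phase. It also has a reaction energy of -15.2 kcal/mol in electronic energy between the minima at the two ends of the path at ωB97M-V/def2-TZVP//B3LYP-D3(BJ)/def2-SVP in the gas phase.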